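What happens on the way to the chair and boat transition states of this rearrangement, and how high is each barrier?

Let us start from the drawing and take it slowly. The starting molecule is `CO[C:2](=[CH2:1])[O:4][CH2:6]/[CH:8]=[CH:9]/c1cc(F)cc(F)c1`. At one end stands C1, a bare methylene carbon joined by a double bond to C2. C2 carries a methoxy group and is also bonded to O4. O4 links on to C6, a second methylene carbon, and C6 is joined to C8. C8 bears one hydrogen and is double-bonded to C9, and that alkene is drawn trans. C9 carries a phenyl ring with two fluorine substituents. Along the reacting chain, then, the methoxy group on C2 and the ring on C9 are the groups to keep in mind.

Now read the change off the reaction as drawn, `CO[C:2](=[CH2:1])[O:4][CH2:6]/[CH:8]=[CH:9]/c1cc(F)cc(F)c1>>CO[C:2]([CH2:1][C@H:9](c1cc(F)cc(F)c1)[CH:8]=[CH2:6])=[O:4]`. C1 and C9 are the two ends of the chain. C1-C9 forms and O4-C6 breaks. Around them the drawing rearranges: C2-O4 rises to a double bond, C6-C8 rises to a double bond, C1-C2 drops to a single bond and C8-C9 drops to a single bond. The result is a methyl ester, and C9 has become a stereocentre bearing the ring, C8 and the chain through C1.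

The atoms C1, C2, O4, C6, C8 and C9 make up a ring of six atoms at the transition state, and this is where the fork lies. The bonds are the same on both paths, and the paths go by the shape of that ring. On the chair path the six atoms lie roughly as in the chair form of cyclohexane, and it ends in `[CH2:6]=[CH:8][C@H:9]([CH2:1][C:2](=[O:4])OC)c1cc(F)cc(F)c1`. On the boat path they lie roughly as in the boat form, and it ends in `[CH2:6]=[CH:8][C@@H:9]([CH2:1][C:2](=[O:4])OC)c1cc(F)cc(F)c1`. The two products as drawn are mirror images, but the configuration shown at C9 is arbitrary: the reactant is achiral, so each path gives both enantiomers.

The forecaster expected that the chair path would have the lower barrier. The forecaster reasoned that the six atoms would lie staggered in the chair. The forecaster argued that the boat would force the two fragments to lie over one another. The forecaster thought that the groups on C2 and C9 would modulate that preference and leave it standing. The forecaster judged that the gap would be of the order usual for open-chain rearrangements with one aryl group at the alkene end.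

For what comes next, unless something else is named, barriers are counted from the reactant at its lowest located minimum and given in electronic energy, in the gas phase, at ωB97M-V/def2-TZVP//B3LYP-D3(BJ)/def2-SVP. On the order of the two paths, the blind forecast that the chair path would have the lower barrier holds: the barrier in electronic energy above the reactant at its lowest located minimum at ωB97M-V/def2-TZVP//B3LYP-D3(BJ)/def2-SVP in the gas phase on the boat path, 26.4 kcal/mol, is higher than that on the chair path, 25.0 kcal/mol. The blind forecast of 5.0 kcal/mol for the gap by which the chair path would lie below the other, both barriers taken in electronic energy above the reactant at its lowest located minimum at ωB97M-V/def2-TZVP//B3LYP-D3(BJ)/def2-SVP in the gas phase, came out 3.6 kcal/mol too large.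

Side by side, the barrier in electronic energy above the reactant at its lowest located minimum at ωB97M-V/def2-TZVP//B3LYP-D3(BJ)/def2-SVP in the gas phase of the chair path lies 1.4 kcal/mol below that of the boat path. The chair path is favoured over the boat path, of the paths computed.

The geometry step of the calculation supplies a second pair of energies. It gives a barrier on the chair path of 19.8 kcal/mol in electronic energy above the reactant at its lowest located minimum at B3LYP-D3(BJ)/def2-SVP in the gas phase. Beside that stands a barrier on the boat path of 20.8 kcal/mol in electronic energy above the reactant at its lowest located minimum at B3LYP-D3(BJ)/def2-SVP in the gas phase.

Now the other end of both paths. Past the transition states, the reaction energy in electronic energy between the reactant and the product, each at its lowest located minimum at ωB97M-V/def2-TZVP//B3LYP-D3(BJ)/def2-SVP in the gas phase on the boat path, -32.0 kcal/mol, and that on the chair path, -32.1 kcal/mol, are about the same. The small gap between the two enantiomers can only come from the conformers computed.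

We can go back to the transition states themselves and look at their shapes in numbers. Bond orders are Wiberg bond orders in the IAO basis and charges are IAO charges, at B3LYP-D3(BJ)/def2-SVP. The chair saddle point shows lengths of 2.50 Å for C1-C9 and 1.90 Å for O4-C6 at the chair transition state. The boat saddle point shows lengths of 2.58 Å for C1-C9 and 1.91 Å for O4-C6 at the boat transition state. O4-C6 is further along than C1-C9 at the chair transition state, and at the boat transition state, O4-C6 is further along than C1-C9. The transition state is early in both paths. The two paths are about the same in the O4-C6 distance, the charge on C1, the charge on O4, the charge on C6 and the charge on C9, all at the transition state. The new bond is where the two part company: C1-C9 at the boat transition state, 2.58 Å, is longer than that bond at the chair transition state, 2.50 Å.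

Does the C1-C9 distance at the transition state go along with the barrier?

In this pair the lower barrier in electronic energy above the reactant at its lowest located minimum at ωB97M-V/def2-TZVP//B3LYP-D3(BJ)/def2-SVP in the gas phase goes with the shorter C1-C9 distance at the transition state.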